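What sits on the reacting atoms as drawn? `C=C(CCO)C(=O)O[C@H]1C[C@@](C)([CH:9]=[CH2:8])[C@H](C(=C)CO)[C@H]2OC(=O)[C@@H](C)[C@@H]21.C1CCC([C:4]#[N+:6][O-:1])CC1>>C=C(CCO)C(=O)O[C@H]1C[C@@](C)([C@H:9]2[CH2:8][C:4](C3CCCCC3)=[N:6][O:1]2)[C@H](C(=C)CO)[C@H]2OC(=O)[C@@H](C)[C@@H]21`

In the substrate, C8 is a terminal methylene carbon, double-bonded to C9. C9 bears one hydrogen and is attached to a ring carbon that also carries a methyl group. In the cyclohexyl nitrile oxide, C4 carries the cyclohexyl ring and is triply bonded to N6, and N6 is bonded to O1. Comparing the two sides, C8-C4 forms, C9-O1 forms, C4-N6 becomes double, and C8-C9 becomes single.

The reaction is a cycloaddition of a nitrile oxide to a terminal alkene.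

The drawing settles neither the height of the barrier nor the geometry at the transition state, so what could reasonably be anticipated? The forecaster had the drawings, the changing bonds, the method and the questions, but no number. The forecaster reasoned that the groups around C9 should add to the barrier. It thought the alkene would get no strong electronic help. The forecaster expected attractive dispersion contact between the two large partners to lower the barrier, and it thought the groups at C9 would offset part of that gain. The forecaster expected C8-C4 to be the shorter forming bond at the saddle point, since the groups at C9 should hold O1 farther away. A neural network potential named OrbMol v2 supplied coordinates and energies. The potential approximates ωB97M-V/def2-TZVPD. A small network taught on related steps at the potential's target DFT level corrected both geometries and energies.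

What has to be known next is how far apart these atoms really stand. The optimised saddle point has a C8-C4 distance of 2.17 Å and C9-O1 at 2.30 Å. On the carbon-carbon contact, the guess of 2.25 Å for C8-C4 is 0.08 Å longer than the calculated value. The guess of 2.40 Å for C9-O1 is 0.10 Å longer than the calculated value.

Distances alone leave open how much bonding exists there. GFN2-xTB provided the Wiberg bond orders and the charges. The two new contacts show a C8-C4 bond order of 0.27 at the saddle and a C9-O1 bond order of 0.19. And what of the bonds that lose order? The computation returns a C8-C9 bond order of 1.69, a C4-N6 bond order of 2.11 and an N6-O1 bond order of 1.34. The N6-O1 bond is drawn single on both sides, so its drop is in computed order only.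

Which partner gives electrons? The substrate has given up electron density at the transition state, and the cyclohexyl nitrile oxide has taken up electron density at the saddle point.

How high, then, is the barrier? Barriers are counted from the separate molecules, as gas-phase electronic energy. For this step the calculation arrives at a barrier that comes to 9.2 kcal/mol. The blind guess of 11.0 kcal/mol for the barrier lies 1.8 kcal/mol over the calculated value. The barrier belongs to one initial conformer.

Where does the step finish? The new ring of the product has a C8-C4 length of 1.51 Å in the path's last minimum and C9-O1 measuring 1.45 Å at the path's end. The energy balance of the step closes with a reaction energy that comes to -53.6 kcal/mol between the separate, relaxed molecules of both sides.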